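Study notes on one step, written so I can rebuild it from the drawings alone.

Start with the ring partner, `[CH2:6]=[N+:1]1CCC(=O)[N-:8]1`. It is a five-membered ring of two nitrogens and three carbons. The positively charged ring nitrogen N1 carries a methylene group, C6, joined to it by a double bond. Right next to N1 in the ring stands the negatively charged nitrogen N8, and N8 is bonded to the ring's carbonyl carbon. The other two ring atoms are methylene carbons, between the carbonyl carbon and N1. So C6, N1 and N8 make a chain of three atoms, with the formal plus on the middle atom and the formal minus on N8.

The other partner is `[CH2:4]=[CH:3]COC`. C3 is the inner alkene carbon and bears the methoxymethyl group, whose oxygen stands one carbon away from C3. C4 is the methylene end of the alkene.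

With labels on the reacting atoms, the step is `O=C1CC[N+:1](=[CH2:6])[N-:8]1.COC[CH:3]=[CH2:4]>>COC[C@H:3]1[CH2:6][N:1]2CCC(=O)[N:8]2[CH2:4]1`.

The step drawn here, read from left to right, is a 1,3-dipolar cycloaddition of an azomethine imine to an alkene.

Reading the labels across the arrow, C6-C3 is one new bond and N8-C4 the other. C6-N1 drops to a single bond, and C3-C4 drops to a single bond. The product `COC[C@H:3]1[CH2:6][N:1]2CCC(=O)[N:8]2[CH2:4]1` has two five-membered rings that share both nitrogen atoms. The methoxymethyl group stays on C3, and the formal charges on N1 and N8 are gone. The transition state on this path is endo, with methoxymethyl as the reference group.

Convention for all energies below: unless something else is named, barriers are counted from the complex of the two partners and given in electronic energy, in the gas phase, at B3LYP-D3(BJ)/def2-SVP. For the bonds, by bond order is meant the Wiberg bond order in the IAO basis, by charge the IAO charge.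

Take the pairs C6 with C3 and N8 with C4: the point at 25% of the stretch of the path in which the bonds change has an electronic energy at B3LYP-D3(BJ)/def2-SVP in the gas phase of 9.1 kcal/mol above the complex of the two partners, with 2.48 Å for C6-C3 (bond order 0.14), 2.39 Å for N8-C4 (0.14).

Where does the transition state lie? The transition state lies at 47% of the stretch of the path in which the bonds change.

How high does it stand? The calculation gives a barrier of 13.2 kcal/mol in electronic energy above the complex of the two partners at B3LYP-D3(BJ)/def2-SVP in the gas phase. Beside it stands a barrier of 15.7 kcal/mol in electronic energy above the complex of the two partners at ωB97M-V/def2-TZVP//B3LYP-D3(BJ)/def2-SVP in the gas phase.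

And how far have the two forming bonds come there? At the transition state the two forming bonds stand, on average, at 37% of their change in bond order; under 40% counts as early and over 60% as late, so it is early; the per cent of the stretch measures something else, the place on the way.

Along the path the bonds change in one stage.

Beyond the saddle point, look at C6 with C3 and N8 with C4 again: the point at 76% of the stretch of the path in which the bonds change has an electronic energy at B3LYP-D3(BJ)/def2-SVP in the gas phase of 1.3 kcal/mol below the complex of the two partners, with 1.76 Å for C6-C3 (bond order 0.83), 1.88 Å for N8-C4 (0.70).

At 76% of that stretch the path is not yet at its end: the energy there lies 32.9 kcal/mol above the minimum at the product end of the path.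

The step comes out with a -34.2 kcal/mol reaction energy in electronic energy between the minima at the two ends of the path at B3LYP-D3(BJ)/def2-SVP in the gas phase.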